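`COc1c(C(=O)NC[C@H]2N(CCC2)CC)[c:6]([O-:7])c(cc1C)C.C[CH2:9][Br:4]`

Notes to self on this step, reading the drawings. In the substrate, O7 carries the negative charge and is bonded to ring carbon C6. The two ring neighbours of C6 bear a methyl group and the amide group, and the amide-bearing carbon has a methoxy group on its other side. In the bromoethane, C9 carries Br4 and a methyl group.

The step as drawn: `COc1c(C(=O)NC[C@H]2N(CCC2)CC)[c:6]([O-:7])c(cc1C)C.C[CH2:9][Br:4]>>Cc1cc(C)c(OC)c([c:6]1[O:7][CH2:9]C)C(=O)NC[C@H]1N(CCC1)CC.[Br-:4]`

The change drawn is a substitution of halide by an aryloxide.

O7-C9 forms and C9-Br4 breaks. Open questions: how high is the barrier, in which kind of energy, and counted from where?

For the numbers below, numbers mean gas-phase electronic energy, measured from the separate molecules, unless noted. The source of structures and energies is the neural network potential OrbMol v2.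

Bare electronic energy comes first, and here the step has a 5.3 kcal/mol barrier in electronic energy above the separated molecules. The barrier belongs to a single initial conformer.

What happens on going to free energy? One term needs a note for later. The treatment of low modes after Grimme gives each vibration an entropy between that of a harmonic oscillator and that of a free rotor, closer to the rotor the softer the vibration, while zero-point energy and enthalpy stay harmonic. On the scale of free energy (298 K, 1 atm, Grimme's treatment of low modes), the barrier counted from the separated molecules lies 14.0 kcal/mol higher than in electronic energy. The step then stands at a 19.3 kcal/mol barrier in free energy above the separate molecules.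

Now the zero of the count. The two partners can be counted as separate molecules or as a pair already in contact. How far apart do these two zeros lie? From the complex of both partners the electronic barrier is 12.6 kcal/mol higher than from the separate molecules. The second count gives the step a 17.9 kcal/mol barrier in electronic energy above the two partners' complex. Beside it stands an 18.7 kcal/mol barrier in free energy above the partners' complex. The potential imitates ωB97M-V/def2-TZVPD.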